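`Fc1ccccc1[C:3]#[N+:7][S-:4].CCO[C:9]#[CH:5]`

The bonds to make and to change, C3-C5, S4-C9, C3-N7 and C5-C9, can all be read off one line: `Fc1ccccc1[C:3]#[N+:7][S-:4].CCO[C:9]#[CH:5]>>CCO[c:9]1[s:4][n:7][c:3](-c2ccccc2F)[cH:5]1`. As drawn, from left to right, this step is a 1,3-dipolar cycloaddition of a nitrile sulfide to an alkyne.

I read this the way I read any scheme for a route, by asking what has to be joined to what. Two bonds form, C3-C5 and S4-C9. Neither of the other two bonds is lost: C3-N7 and C5-C9 each start as a triple bond as drawn and end as a bond of the new ring.

The left-hand partner is a chain of three atoms. C3 is triple-bonded to N7, and N7 is bonded to S4, with a formal plus charge on N7 and a formal minus charge on S4. C3 also carries the aryl group, a phenyl ring with a fluorine on the ring carbon next to the point of attachment.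

The right-hand partner is ethoxyacetylene, and its two alkyne carbons are different. C9 carries the ethoxy group through its oxygen. C5 is the end of the alkyne and carries one hydrogen.

Now pair up the ends. C3, the carbon with the aryl group, bonds to C5, the carbon with the hydrogen. S4 bonds to C9, the carbon with the oxygen. Counting neighbours gives the same account atom by atom: C3 starts with two, the aryl carbon and N7, and ends with three. S4 starts with N7 alone and ends with N7 and C9. C5 keeps its hydrogen and C9 keeps its oxygen, and each picks up one new partner.

The product is a neutral five-membered ring holding one sulfur, one nitrogen and three carbons, an isothiazole. Sulfur and nitrogen stay bonded to each other in it. The ethoxy group stands on the ring carbon next to sulfur, the aryl group stands on the ring carbon next to nitrogen, and the one ring hydrogen stands on the carbon between those two.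

At B3LYP-D3(BJ)/def2-SVP in the gas phase: electronic energies, counted from the complex of the two partners; a bond's progress is the share made of its change in Wiberg bond order between the path's two ends. This step's barrier is 17.0 kcal/mol and its reaction energy -74.1 kcal/mol. The saddle point in numbers: C3-C5 2.33 Å (bond order 0.22) and S4-C9 2.71 Å (bond order 0.21). There the two forming bonds have come 18% of their way on the mean; in its class, 205 steps computed alike, the median is 18% and eight of ten lie between 16% and 20%: this step lies inside that span. Up to a reaction energy of -75.4 kcal/mol, their median, these steps make up the more downhill half, with saddle points at a median of 17%; the other half at 19%: in this class the bonds have come less far at the saddle points of the more downhill steps; this step is of the less downhill half. Three classes, computed alike and ordered by their median reaction energies, each with that median and, behind it, the median of how far the bonds have come at its saddle points: this step's own class, 205 steps: -75.4 kcal/mol, 18%; 162 steps of the kind a [3,3]-sigmatropic rearrangement of an allylic cyanate or thiocyanate to an isocyanate or isothiocyanate: -29.8 kcal/mol, 38%; 46 steps of the kind a 1,3-shift of a silyl group from nitrogen to oxygen: +9.2 kcal/mol, 51%. On a next step of this step's class allow for 2 points to either side of the class's median: eight of ten or more of its steps lie within that; less far the more downhill that next step is. On the same geometries the more reliable ωB97M-V/def2-TZVP gives this step a reaction energy of -83.4 kcal/mol. At ωB97M-V/def2-TZVP the median reaction energy for this step's class would be about -83 kcal/mol in place of -75.4 kcal/mol.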